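`CO[CH:8]=[C:2]=O.CC[C:5](C)=[C:3]=O`

Which bonds have to be made here, and which lose order: C8-C3, C2-C5, C8-C2, C5-C3? You can read all four off the reaction as drawn: `CO[CH:8]=[C:2]=O.CC[C:5](C)=[C:3]=O>>CC[C@:5]1(C)[C:2](=O)[C@H:8](OC)[C:3]1=O`. As drawn, from left to right, this step is a [2+2] cycloaddition of two ketenes to a cyclobutane-1,3-dione. Take the molecule on the left, `CO[CH:8]=[C:2]=O`, which is methoxyketene. Its cumulated unit runs from C8 through C2 to a terminal oxygen. C8 carries one hydrogen and the methoxy group, whose oxygen is joined directly to C8. C2 carries two double bonds, one to C8 and one to its oxygen, and nothing else. Now the second molecule, `CC[C:5](C)=[C:3]=O`, which is ethylmethylketene. What does C5 carry? A methyl group and an ethyl group, and no hydrogen. C3 has two double bonds, one to C5 and one to its oxygen. So you have four reacting carbons, two from each molecule. How do they pair up? C8 pairs with C3, and the new bond C8-C3 forms. C2 pairs with C5, and the new bond C2-C5 forms. Each central ketene carbon, C2 and C3, is thus joined to the substituted end of the other molecule. Within the ketenes, C8-C2 drops to a single bond, and C5-C3 drops to a single bond. What is new in the product, `CC[C@:5]1(C)[C:2](=O)[C@H:8](OC)[C:3]1=O`? You now have a four-membered ring of C2, C8, C3 and C5, with the ketone carbons C2 and C3 opposite each other. C8 now bears its hydrogen and methoxy group between those two ketone carbons, and C5 bears its methyl and ethyl groups between them. C5 and C8 are both drawn with a defined configuration. Counted from the separated molecules; in this class two molecules meet at the saddle point; all at B3LYP-D3(BJ)/def2-SVP in the gas phase, the geometries and harmonic frequencies too. Added here is the change in zero-point energy, the energy that a molecule's vibrations keep even at absolute zero. In electronic energy 13.0 kcal/mol, with zero-point energy 13.9 kcal/mol: this reaction's correction comes to +0.9 kcal/mol. 99 reactions counted for the class: a median correction of +1.2 kcal/mol, four in five between +0.7 kcal/mol and +1.7 kcal/mol. Among these reactions a correction of +1.2 kcal/mol brought the electronic barrier to the one with zero-point energy, within a margin of 0.5 kcal/mol, in at least four cases in five. For this reaction the sum is 14.2 kcal/mol, the computed barrier 13.9 kcal/mol: a gap of 0.3 kcal/mol, inside the margin.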